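Student: If a paper quotes a barrier for this fragmentation, how far does the number depend on the level it was obtained at?

Tutor: Let us begin with the molecule, `C=[CH:1][C:7](O)(O)[NH:3][CH:6]=O`. C7 is the crowded centre of the drawing only in the sense of connectivity: it carries two hydroxyl groups, the vinyl carbon C1 and the nitrogen N3. N3 bears one hydrogen and is joined on its other side to the formyl carbon C6, which has its own hydrogen and a carbonyl oxygen. C1 is the inner carbon of a terminal vinyl group.

Now look at the products, `O[C:7](O)=[NH:3]` and `C=[CH:1][CH:6]=O`. The vinyl group has left C7 and ended up on the formyl carbon. For that, C7-C1 breaks and N3-C6 breaks, while C6-C1 forms. What remains around C7 keeps both hydroxyl groups, and C7-N3 rises to a double bond. At the saddle point the reacting atoms C1, C7, N3 and C6 form a ring of four atoms.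

The open questions are these. How high is the barrier for this exchange of partners at the level that produced the geometries? What do the other levels give as single points on those geometries? And what is the share of the dispersion term?

Before any energy, the convention: the level is B3LYP-D3(BJ)/def2-SVP in the gas phase and the energies are given in electronic energy, unless something else is named; a barrier is counted from the minimum at the reactant end of the path.

With the structures of the saddle point and its neighbouring minima fixed in this way, the barriers can be set side by side: keeping the structures of the saddle point and of the minima on both sides as B3LYP-D3(BJ)/def2-SVP gave them, the barrier in electronic energy above the minimum at the reactant end of the path in the gas phase is 76.6 kcal/mol at B3LYP-D3(BJ)/def2-SVP, 77.4 kcal/mol at B3LYP/def2-SVP and 78.9 kcal/mol at ωB97M-V/def2-TZVP.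

The reaction energies deserve a paragraph of their own. The geometry's own level yields a reaction energy of 14.3 kcal/mol in electronic energy between the minima at the two ends of the path at B3LYP-D3(BJ)/def2-SVP in the gas phase. Leaving out the dispersion term, one finds a reaction energy of 14.0 kcal/mol in electronic energy between the minima at the two ends of the path at B3LYP/def2-SVP//B3LYP-D3(BJ)/def2-SVP in the gas phase. The remaining single point comes with a reaction energy of 14.3 kcal/mol in electronic energy between the minima at the two ends of the path at ωB97M-V/def2-TZVP//B3LYP-D3(BJ)/def2-SVP in the gas phase.

Now the shifts of the barrier, in the same order of levels. As for the dispersion term, at B3LYP-D3(BJ)/def2-SVP, in electronic energy, the D3(BJ) dispersion term moves the barrier, counted from the minimum at the reactant end of the path, by 0.8 kcal/mol, which counts as about the same. For the other level, set against B3LYP-D3(BJ)/def2-SVP, ωB97M-V/def2-TZVP//B3LYP-D3(BJ)/def2-SVP raises the barrier, counted from the minimum at the reactant end of the path, by 2.3 kcal/mol, both in electronic energy in the gas phase.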